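Student: If somebody sees only the drawn structures of this cycloaddition, how close can a forecast of the barrier and of the transition state come to what the calculation gives?

Let us start with what the forecaster could see, and what not. It had the two drawn reactants, the drawn product, the list of bonds that change, the method and the medium. It had no energy, no length and no bond order from the calculation. The reaction as drawn is `Clc1cccc([N:1]=[N+:3]=[N-:8])c1.NC(=O)[CH:5]=[CH2:4]>>NC(=O)[C@H:5]1[N:1](c2cccc(Cl)c2)[N:3]=[N:8][CH2:4]1`. To fix the names, partner A is `[N-:8]=[N+:3]=[N:1]c1cccc(Cl)c1`, which bears N1, N3 and N8, and partner B is `[CH2:4]=[CH:5]C(N)=O`, which bears C4 and C5. The structures themselves tell a good deal. N1 carries the chlorophenyl ring, N3 is the middle nitrogen with the formal positive charge, and N8 is the end nitrogen with the formal negative charge. C4 is the methylene end of the alkene, and C5 bears the amide group. N1-C5 forms and N8-C4 forms, so a ring closes, and the reacting atoms N1, N3, N8, C4 and C5 are its members. The path treated here is the one with the amide carbonyl group s-trans to the reacting double bond beside it.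

Now the reasoning from those drawings alone. The forecaster reasoned that the azide would be a weak dipole and that the amide would make the alkene somewhat short of electrons. It thought the main interaction should be donation from a filled orbital of the azide into the empty orbital of the alkene. The forecaster judged the chlorine on the ring to be a mild influence, so it expected a barrier in the usual range for an azide adding to an alkene. For the geometry, the forecaster mistook the end nitrogen for the better nucleophile, which in an azide is the substituted nitrogen, and it argued that the methylene carbon should be the better electrophile. The bond between the end nitrogen and the methylene carbon was therefore expected to be the shorter one at the saddle point, while the bond from the substituted nitrogen to the amide-bearing carbon was expected to stay longer. As to position, the forecaster weighed a release of heat against a climb with both new bonds still long, and it concluded that the transition state should be central.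

Then the calculation, beginning with the geometry. In the optimised saddle point, the bond to the amide-bearing carbon appears as N1-C5 measuring 2.16 Å at the transition state. On this distance, the forecast of 2.32 Å for N1-C5 was 0.16 Å too long. The bond at the methylene end comes out as N8-C4 measuring 2.08 Å. The forecast of 2.12 Å for N8-C4 was 0.04 Å too long, which counts as a hit. For scale, the finished ring has N1-C5 measuring 1.46 Å at the product end of the path and N8-C4 measuring 1.48 Å.

The energy question comes next, and it needs a convention: unless something else is named, an energy here is an enthalpy at ωB97M-V/def2-TZVP on geometries from B3LYP-D3(BJ)/def2-SVP in the gas phase, and a barrier is counted from the separated molecules. The climb to the saddle point is a barrier in enthalpy above the separated molecules at ωB97M-V/def2-TZVP//B3LYP-D3(BJ)/def2-SVP in the gas phase that comes to 18.6 kcal/mol. Regarding the height, the blind forecast of 20.5 kcal/mol for the barrier in enthalpy above the separated molecules at ωB97M-V/def2-TZVP//B3LYP-D3(BJ)/def2-SVP in the gas phase was 1.9 kcal/mol too high, which counts as a hit. The ring closure as a whole comes with a -28.4 kcal/mol reaction energy in enthalpy between the separate, relaxed molecules of the two sides at ωB97M-V/def2-TZVP//B3LYP-D3(BJ)/def2-SVP in the gas phase.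

What remains is where along the path the saddle point stands, and that is a matter of bond orders. A word on their definition: the charges are IAO charges and the bond orders are of Wiberg's kind, in the IAO basis, at B3LYP-D3(BJ)/def2-SVP. Counted that way, N1-C5 has covered 32% of the way to its product bond order at the transition state, and N8-C4 has covered 40% of the way to its product bond order. On average the two forming bonds stand at 36% of their change in bond order. For the placement of the saddle point, the blind forecast that the transition state would be central does not hold: this is an early transition state.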